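Bonds to make and break, read off `[H]/N=[C:6](\C)[C:4](N)(C(N)=O)/[C-:2]=[O+:3]/[H]>>[H]/N=[C:6](C)/[C:2]([OH:3])=[C:4](/N)C(N)=O`: C2-C6 forms and C4-C6 breaks. This step is classed by the bonds that change in it: a carbon-carbon bond forms, a carbon-carbon bond breaks, a carbon-carbon single bond becomes a double bond and a carbon-oxygen double bond becomes a single bond; the other members are steps that start from one molecule, taken from a public data set and computed anew, that share this pattern. For the class it counts which bonds change and which of them share an atom, nothing else in the molecule; no member has more than 10 non-hydrogen atoms. The reactant is one open-chain molecule built round C4, a saturated carbon with four non-hydrogen neighbours: an amino nitrogen, the carbonyl carbon of a primary amide group, C6 and C2. C6 is an imine carbon, carrying a methyl group and a double bond to a nitrogen with one hydrogen on it. C2 is the centre to look at twice: no hydrogen, a formal negative charge, and just two neighbours, C4 and O3. O3 is double-bonded to C2 and carries the matching formal positive charge and one hydrogen. Those are the only formal charges, so the molecule is neutral overall. C2 and C4 are neighbours, so C6 migrates across a single carbon-carbon bond, with its methyl group and imine nitrogen attached. At the saddle point C2, C4 and C6 form a ring of three atoms, and O3 lies outside it. C2-O3 drops to a single bond, and C2-C4 rises to a double bond. The product is an enol with no formal charges left: C2 now bears the hydroxyl group of O3, C6 and the double bond to C4, and C4 bears the amino group, the amide group and the other end of that double bond. Both barriers are electronic energies in the gas phase, counted from the minimum at the reactant end of the path, on geometries from B3LYP-D3(BJ)/def2-SVP. This step's barrier is 10.1 kcal/mol at M06-2X/def2-TZVP and 12.1 kcal/mol at ωB97M-V/def2-TZVP: it moves by +2.0 kcal/mol. That move has a median of +1.8 kcal/mol in its class (62 steps computed alike) and runs from +1.2 kcal/mol to +3.1 kcal/mol in eight of ten: this step lies inside that span. What carries over to a next step computed alike is the barrier at M06-2X/def2-TZVP plus the class's median, with an allowance of 1.3 kcal/mol, as an estimate of the barrier at ωB97M-V/def2-TZVP: eight of ten or more of the counted steps lay inside. This step's own barriers, 10.1 kcal/mol at M06-2X/def2-TZVP and 12.1 kcal/mol at ωB97M-V/def2-TZVP, differ by 2.0 kcal/mol; with the median added the sum reads 11.9 kcal/mol and misses by 0.2 kcal/mol: within the allowance. This step is one of the 62 steps counted.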